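`O=[N+]([O-])c1ccc([N:2]=[N+:8]=[N-:1])cc1.C[C:9]#[C:7]c1ccoc1`

We have two bonds to make, N2-C7 and N1-C9, and none to break outright, in the step we put on the board: `O=[N+]([O-])c1ccc([N:2]=[N+:8]=[N-:1])cc1.C[C:9]#[C:7]c1ccoc1>>C[c:9]1[n:1][n:8][n:2](-c2ccc([N+](=O)[O-])cc2)[c:7]1-c1ccoc1`.

Let us read the drawing slowly. N2 carries the nitrophenyl group, N8 is the middle atom of the chain of three nitrogens, and N1 is its end. On the other partner, C9 carries the methyl group and C7 carries the oxygen-containing ring. On the left, C7-C9 is drawn as a triple bond and N8-N1 as a double bond. On the right, both stand in the new ring, which runs C9, N1, N8, N2, C7, and the nitrophenyl group stays on N2. As drawn, from left to right, this step is a 1,3-dipolar cycloaddition of an azide to an alkyne.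

The saddle point and the minima on both sides were optimised at B3LYP-D3(BJ)/def2-SVP, in the gas phase. Every other level we discuss today is a single point on those structures. So the questions for the board are plain. How high is this saddle point at each level? How far apart do the levels put that one number? And what does each level say about the energy of the whole step?

We note one convention in the corner of the board: unless something else is named, barriers are counted from the separated molecules and given in electronic energy, in the gas phase, at B3LYP-D3(BJ)/def2-SVP.

We take the shifts ahead of the barriers. Our opening comparison is with the level that differs from the geometry's own in its basis set alone. Set against B3LYP-D3(BJ)/def2-SVP, B3LYP-D3(BJ)/6-31G(d)//B3LYP-D3(BJ)/def2-SVP lowers the barrier, counted from the separated molecules, by 2.0 kcal/mol; both barriers are in electronic energy in the gas phase. Now we change the functional and the basis set together. Set against B3LYP-D3(BJ)/def2-SVP, PBE0-D3(BJ)/def2-TZVP//B3LYP-D3(BJ)/def2-SVP raises the barrier, counted from the separated molecules, by 3.1 kcal/mol; both barriers are in electronic energy in the gas phase. The remaining level differs from the geometry's own in its functional alone. Set against B3LYP-D3(BJ)/def2-SVP, ωB97X-D/def2-SVP//B3LYP-D3(BJ)/def2-SVP raises the barrier, counted from the separated molecules, by 4.8 kcal/mol; both barriers are in electronic energy in the gas phase.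

Now for the barriers themselves, in the same order, with the geometry's own level at the head of the column. The calculation gives a barrier that comes to 12.9 kcal/mol above the separated molecules, in electronic energy at B3LYP-D3(BJ)/def2-SVP in the gas phase. Beneath it we write a barrier that comes to 10.9 kcal/mol above the separated molecules, in electronic energy at B3LYP-D3(BJ)/6-31G(d)//B3LYP-D3(BJ)/def2-SVP in the gas phase. The next line of the column holds a barrier that comes to 16.0 kcal/mol above the separated molecules, in electronic energy at PBE0-D3(BJ)/def2-TZVP//B3LYP-D3(BJ)/def2-SVP in the gas phase. At the foot stands a barrier that comes to 17.7 kcal/mol above the separated molecules, in electronic energy at ωB97X-D/def2-SVP//B3LYP-D3(BJ)/def2-SVP in the gas phase.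

We still have the other end of the path to write up, so let us start a fresh column for the reaction energies. At its head we have a reaction energy that comes to -67.3 kcal/mol between the separate, relaxed molecules of the two sides, in electronic energy at B3LYP-D3(BJ)/def2-SVP in the gas phase. Beneath it comes a reaction energy that comes to -69.7 kcal/mol between the separate, relaxed molecules of the two sides, in electronic energy at B3LYP-D3(BJ)/6-31G(d)//B3LYP-D3(BJ)/def2-SVP in the gas phase. The next line holds a reaction energy that comes to -70.5 kcal/mol between the separate, relaxed molecules of the two sides, in electronic energy at PBE0-D3(BJ)/def2-TZVP//B3LYP-D3(BJ)/def2-SVP in the gas phase. The column closes with a reaction energy that comes to -74.6 kcal/mol between the separate, relaxed molecules of the two sides, in electronic energy at ωB97X-D/def2-SVP//B3LYP-D3(BJ)/def2-SVP in the gas phase.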